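How high is the barrier when this azide meets this alkyne, and how much does that number depend on the level of theory?

Let us start with the groups on the reacting atoms, as drawn in `COC[N:4]=[N+:8]=[N-:5].Clc1ccc([C:3]#[CH:6])cc1>>COC[n:4]1[n:8][n:5][c:3](-c2ccc(Cl)cc2)[cH:6]1`. N4 carries a methoxymethyl group, N5 is the free end of the azide chain, and N8 stands between them. On the alkyne, C3 carries the chlorophenyl ring and C6 carries a hydrogen. Two new bonds are needed, N4-C6 and N5-C3. The product `COCn1cc(-c2ccc(Cl)cc2)nn1` holds a five-membered ring of three nitrogens and two carbons.

The step drawn here, read from left to right, is a 1,3-dipolar cycloaddition of an azide to an alkyne.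

The saddle point and the minima on both sides were optimised at B3LYP-D3(BJ)/def2-SVP in gas phase, and every other level here is a single point on those geometries. So two questions are open. How high is the saddle point at the level of the geometry, and how far does the number differ at each other level?

Before we read any energies, one convention: unless the sentence names something else, read every energy as electronic energy at B3LYP-D3(BJ)/def2-SVP in the gas phase and every barrier as measured from the separated molecules.

The calculation gives a 14.3 kcal/mol barrier at B3LYP-D3(BJ)/def2-SVP in the gas phase, in electronic energy, above the separated molecules. The step as a whole comes with a -75.5 kcal/mol reaction energy at B3LYP-D3(BJ)/def2-SVP in the gas phase, in electronic energy, between the separate, relaxed molecules of the two sides.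

Now let us keep the same functional and change the basis set. The first single point has a 13.3 kcal/mol barrier at B3LYP-D3(BJ)/6-31G(d)//B3LYP-D3(BJ)/def2-SVP in the gas phase, in electronic energy, above the separated molecules. Beside it stands a -76.3 kcal/mol reaction energy at B3LYP-D3(BJ)/6-31G(d)//B3LYP-D3(BJ)/def2-SVP in the gas phase, in electronic energy, between the separate, relaxed molecules of the two sides.

The next basis set brings an 18.3 kcal/mol barrier at B3LYP-D3(BJ)/def2-TZVP//B3LYP-D3(BJ)/def2-SVP in the gas phase, in electronic energy, above the separated molecules. For the whole step there is a -66.9 kcal/mol reaction energy at B3LYP-D3(BJ)/def2-TZVP//B3LYP-D3(BJ)/def2-SVP in the gas phase, in electronic energy, between the separate, relaxed molecules of the two sides. Against the level of the geometry, going from B3LYP-D3(BJ)/def2-SVP to B3LYP-D3(BJ)/def2-TZVP//B3LYP-D3(BJ)/def2-SVP, in electronic energy in the gas phase, raises the barrier, counted from the separated molecules, by 4.0 kcal/mol.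

What happens when the functional changes as well, with that basis set kept? One single point comes to a 22.4 kcal/mol barrier at M06-2X/def2-TZVP//B3LYP-D3(BJ)/def2-SVP in the gas phase, in electronic energy, above the separated molecules. Its partner for the whole step is a -71.8 kcal/mol reaction energy at M06-2X/def2-TZVP//B3LYP-D3(BJ)/def2-SVP in the gas phase, in electronic energy, between the separate, relaxed molecules of the two sides. As a shift, going from B3LYP-D3(BJ)/def2-SVP to M06-2X/def2-TZVP//B3LYP-D3(BJ)/def2-SVP, in electronic energy in the gas phase, raises the barrier, counted from the separated molecules, by 8.1 kcal/mol.

One functional remains, and with it the saddle point stands at a 19.9 kcal/mol barrier at ωB97M-V/def2-TZVP//B3LYP-D3(BJ)/def2-SVP in the gas phase, in electronic energy, above the separated molecules. The step as a whole has a -75.2 kcal/mol reaction energy at ωB97M-V/def2-TZVP//B3LYP-D3(BJ)/def2-SVP in the gas phase, in electronic energy, between the separate, relaxed molecules of the two sides. Finally, going from B3LYP-D3(BJ)/def2-SVP to ωB97M-V/def2-TZVP//B3LYP-D3(BJ)/def2-SVP, in electronic energy in the gas phase, raises the barrier, counted from the separated molecules, by 5.6 kcal/mol.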